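The forecaster had the drawn structures, the list of bonds that change, and the conditions of the calculation. It had no energy, no length and no bond order. The reactant is `CNN`, a methyl group on one nitrogen of a nitrogen-nitrogen single bond, labelled `[NH2:1][NH:8][CH3:9]`.

What has to happen can be read off the drawing. N1-H1 breaks, C9-H9 breaks, and H1-H9 forms, so that `[H][H]` leaves. What stays is `[H]/[N:1]=[NH+:8]\[CH2-:9]`, drawn with a double bond from N1 to N8, a positive formal charge on N8 and a negative one on C9. H1 and H9 sit on atoms that are separated by N8, and the reacting atoms H1, N1, N8, C9 and H9 make a ring of five at the transition state.

How high would the barrier be? The forecaster reasoned that two bonds to hydrogen must be given up at once against a single new one. It thought the orbitals in the bent ring would be poorly aligned. The forecaster judged that the charge-separated product, with no substituent to spread its charges, should push the cost of such a loss of hydrogen toward the upper end of what it held to be usual.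

Where on the path would the saddle point lie? The forecaster expected a product of high energy, and it reasoned that the transition state should therefore be late.

What lengths would go with that? The forecaster expected C9-H9 to be stretched a good way beyond its starting length. It expected H1-H9 to be close to its final length.

Now the calculation, geometry to begin with. The reactant end of the path has C9-H9 at 1.12 Å at the reactant end of the path and N1-H1 at 1.03 Å. The saddle point found by the calculation shows H1-H9 at 0.95 Å and C9-H9 at 1.67 Å and N1-H1 at 1.56 Å at the transition state. At the far end the calculation gives H1-H9 at 0.77 Å at the product end of the path. The motion across the saddle point has a single imaginary frequency of 1141i cm-1.

How far have the bonds changed there? A word on definitions comes before the answer: the charges are IAO charges and the bond orders are of Wiberg's kind, in the IAO basis. By that count, the three forming and breaking bonds have made 60% of their change in bond order on average at the transition state. On the sequence, along the path the bonds change in one stage, and H1-H9, C9-H9 and N1-H1 are about equally far along at the transition state. The backbone is part of the same event: the calculation gives a C9-N8 bond order of 1.33 at the transition state and an N8-N1 bond order of 1.26.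

What do the two hydrogens carry? At the start the calculation gives a charge of 0.09 e on H9 at the reactant end of the path and a charge of 0.20 e on H1. The saddle point has a charge of -0.05 e on H9 at the transition state and a charge of 0.01 e on H1.

The question of energy can now be put, and the convention is this: what follows is electronic energy at B3LYP-D3(BJ)/def2-SVP in the gas phase wherever nothing else is named, with each barrier counted from the minimum at the reactant end of the path. The calculation gives a barrier of 61.0 kcal/mol in electronic energy above the minimum at the reactant end of the path at B3LYP-D3(BJ)/def2-SVP in the gas phase. Across the step it gives a reaction energy of 42.6 kcal/mol in electronic energy between the minima at the two ends of the path at B3LYP-D3(BJ)/def2-SVP in the gas phase. With other functionals on that geometry, the same saddle point gives a barrier in electronic energy above the minimum at the reactant end of the path in the gas phase of 69.7 kcal/mol at M06-2X/def2-TZVP, 68.3 kcal/mol at ωB97M-V/def2-TZVP and 61.0 kcal/mol at B3LYP-D3(BJ)/def2-SVP.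

The verdicts go guess by guess. On the position of the saddle point: the blind forecast that the transition state would be late holds: the transition state is late.

On the new bond between the hydrogens: the blind forecast of 0.95 Å for H1-H9 at the transition state came out exactly right, which counts as a hit.

On the bond from carbon to hydrogen: the forecast of 1.55 Å for C9-H9 came out 0.12 Å too short, which counts as a hit.

On the height: the blind forecast of 102.0 kcal/mol for the barrier in electronic energy above the minimum at the reactant end of the path at B3LYP-D3(BJ)/def2-SVP in the gas phase came out 41.0 kcal/mol too high.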